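The bonds to make and break in `COc1cccc([C:11]2=[CH:6][CH2:1][CH:7]=[CH:9][CH2:5]2)c1>>COc1cccc(-[c:11]2[cH:6][cH:1][cH:7][cH:9][cH:5]2)c1.[H][H]` are three: H1-H5 forms, H1-C1 breaks and C5-H5 breaks. Start with the six-membered ring on the left. Going round it, the atoms run C11, C6, C1, C7, C9, C5 and back to C11. C11 and C6 share a double bond, and so do C7 and C9. C1 and C5 are the two methylene carbons, and they stand opposite each other across the ring, with two ring atoms between them on either path. The starting material is therefore a cyclohexadiene whose two double bonds are kept apart by a methylene carbon on each side. C11 also carries a second ring, a phenyl ring with a methoxy group in the meta position, and none of the atoms of that ring bears a label.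

Each methylene carbon holds two hydrogens, and one on each is named here after its carbon: H1 on C1 and H5 on C5. These two leave as one molecule of hydrogen, and C1 and C5 each keep one hydrogen. With a hydrogen gone, each of these carbons has a bond to make up, and the only place for it is inside the ring. The right side shows the result, `COc1cccc(-[c:11]2[cH:6][cH:1][cH:7][cH:9][cH:5]2)c1`, in which the old diene ring has become a phenyl ring. C1-C6, C1-C7, C11-C5 and C5-C9 are drawn single on the left and gain double-bond character in the same step. C6-C11 and C9-C7 are drawn double on the left and end up as ring bonds of the phenyl ring, alike with the other four. The drawing leaves one thing open: the height of the barrier for this step.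

No structure was relaxed in a solvent: each number there rests on single points at the gas-phase geometries and is set against the gas phase; energies are electronic, at B3LYP-D3(BJ)/def2-SVP, the barrier counted from the minimum at the reactant end of the path; 0.5 kcal/mol or less counts as about the same. The calculation gives the step a barrier of 46.2 kcal/mol in the gas phase. Acetonitrile lowers the barrier by 0.3 kcal/mol in the conductor-like model and leaves it unchanged to the tenth of a kcal/mol in SMD: both count as about the same as in the gas phase. Toluene lowers the barrier by 0.1 kcal/mol in the conductor-like model and raises it by 0.2 kcal/mol in SMD: both count as about the same as in the gas phase. Between the two solvents in the conductor-like model the barrier differs by 0.2 kcal/mol, which counts as about the same. By charge is meant the IAO charge. The named atoms are the ring carbons C1, C5, C6, C7, C9 and C11 and the hydrogens H1 and H5; at them H1-C1 and C5-H5 break, H1-H5 forms, and all the ring bonds change order. Signs aside, the named atoms bear 0.36 e less charge at the transition state than at the reactant end of the path. Of every 100 steps computed alike whose named atoms bear over 0.10 e less charge, signs aside, at the transition state, acetonitrile in the conductor-like model lowers the barrier in 30, leaves it about the same in 35 and raises it in 35: this step is one of the 35 with about the same barrier; in SMD acetonitrile leaves this step's barrier about the same.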